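`COC(OC)[C:5]1=[CH:10][C@@H:4]2[CH:9]=[CH:8][C@H:6]1[CH2:7][CH2:2]2`

The reactant carries one substituent, a dimethoxymethyl group on the alkene carbon C5, and C5 is bonded directly to the bridgehead C6: `COC(OC)[C:5]1=[CH:10][C@@H:4]2[CH:9]=[CH:8][C@H:6]1[CH2:7][CH2:2]2>>COC(OC)[c:5]1[cH:10][cH:4][cH:9][cH:8][cH:6]1.[CH2:7]=[CH2:2]`. The step drawn here, read from left to right, is a retro-Diels-Alder loss of an alkene from a bicyclooctadiene to an arene. C10, the alkene partner of C5, bears one hydrogen and is bonded to the other bridgehead, C4. The second alkene bridge, C9 and C8, carries hydrogen alone, with C9 on C4 and C8 on C6. The third bridge is saturated: the two methylene carbons C2 and C7, with C2 on C4 and C7 on C6. Each bridgehead carries one hydrogen and no other group. C4-C2 and C6-C7 are the two bonds that break, and C7-C2 rises to a double bond in the ethene that leaves. The four carbons of the alkene bridges and the two bridgeheads make up the six-membered ring of the product, in which C10-C5 and C8-C9, drawn double in the reactant, and C4-C10, C4-C9, C5-C6 and C6-C8, drawn single, are benzene ring bonds. Barriers are told in electronic energy, at B3LYP-D3(BJ)/def2-SVP; the zero of every barrier is the reactant at its lowest located minimum; a solvent model enters by single points alone, on the geometries optimised in the gas phase. This step's barrier stands at 29.4 kcal/mol in the gas phase and at 29.3 kcal/mol in a conductor-like polarizable continuum model of toluene, a shift of -0.1 kcal/mol with the change of medium. Looking at all 158 counted steps of this class, the median of the shifts is -0.4 kcal/mol, and -0.6 kcal/mol to -0.1 kcal/mol is the span of eight in ten; this step is one of the counted; it lies at the upper edge of that span. Turning to a further step of this class, take 0.4 kcal/mol off the value in the gas phase, and the result estimates that step's barrier in the conductor-like model of toluene; the margin that goes with the estimate is 0.3 kcal/mol (so far does the span reach from its median); the margin takes up the spread of the shift: how near a continuum model comes to a real solvent is another matter; the margin of this class is larger than half of its median shift (0.3 kcal/mol against 0.4 kcal/mol): in eight of ten counted steps the barrier shifts the same way, by -0.6 kcal/mol at one end and -0.1 kcal/mol at the other. This step's barrier by the rule is 29.4 kcal/mol less 0.4 kcal/mol, which is 29.0 kcal/mol; the calculation in the conductor-like model of toluene gives 29.3 kcal/mol, so that 0.3 kcal/mol lies between the two, inside the margin; had nothing been taken off, only 0.1 kcal/mol would lie between the two: this step is served better without the rule.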